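The reactant `COC(=O)c1ccc([C@@H:5]2[CH:6]=[CH:3][CH2:8][S:2]2(=O)=O)cc1` is a five-membered ring with one sulfur atom that bears two oxygen atoms. S2 is bonded to both C5 and C8. C5 carries one hydrogen and a benzene ring, and at the para position of that benzene ring sits a methyl ester group. C8 is a plain methylene. C6 and C3 carry one hydrogen each and share the only double bond of the ring.

The drawn change is easy to follow. C5-S2 breaks and C8-S2 breaks. C5-C6 rises to a double bond, C3-C8 rises to a double bond, and C6-C3 drops to a single bond. What stays behind is the diene `C=C/C=C\c1ccc(C(=O)OC)cc1`, and the sulfur atom goes off with its two oxygen atoms as `O=S=O`. As drawn, from left to right, this step is a cheletropic loss of sulfur dioxide from a 3-sulfolene to a diene.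

What would one expect from these structures alone? The forecaster reasoned that the step should pass through a single transition state, with no intermediate and no second stage. It also reasoned that two strong sigma bonds would give way to one new pi bond plus a small stable molecule, and that the step would be uphill in electronic energy. An uphill step should have its transition state displaced toward the product side, so the forecaster expected a late one.

The two breaking bonds were expected to differ. The forecaster argued that C5 would gain character delocalized into the arene as its bond to sulfur breaks, and that the para ester would help to accept that density. C8 would have no such stabilization. The forecaster concluded that C5-S2 should run ahead of C8-S2 along the path.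

For the height of the barrier, the forecaster reasoned that the parent ring should need heating to lose sulfur dioxide. It expected the benzylic stabilization and the extra conjugation of the aryl diene to trim that barrier somewhat.

Two conventions come before the path is followed. Throughout, energies are given in electronic energy at B3LYP-D3(BJ)/def2-SVP in the gas phase, unless something else is named, and a barrier is counted from the minimum at the reactant end of the path. The bond orders are of Wiberg's kind, in the IAO basis.

Where do the atoms stand at the start of the stretch? The two bonds to the sulfur atom are the place to look. At 3% of the stretch of the path in which the bonds change the electronic energy at B3LYP-D3(BJ)/def2-SVP in the gas phase is 4.3 kcal/mol above the minimum at the reactant end of the path, with C5-S2 at 1.99 Å (bond order 0.62), C8-S2 at 1.86 Å (0.73).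

How many stages does the path have, going on from there? The blind forecast that the path would run in one stage holds: the path runs in one stage.

Where along the stretch does the transition state sit? The transition state lies at 51% of the stretch of the path in which the bonds change. The two bonds to the sulfur atom are worth reading again at this spot. At 50% of the stretch of the path in which the bonds change the electronic energy at B3LYP-D3(BJ)/def2-SVP in the gas phase is 18.5 kcal/mol above the minimum at the reactant end of the path, with C5-S2 at 2.46 Å (bond order 0.26), C8-S2 at 2.23 Å (0.40). Now the position of the saddle point. The blind forecast that the transition state would be late does not hold: judged by how far the bond changes have come, the transition state is central.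

How high is this transition state? The calculation gives an 18.5 kcal/mol barrier in electronic energy above the minimum at the reactant end of the path at B3LYP-D3(BJ)/def2-SVP in the gas phase. Beside it stands a 33.8 kcal/mol barrier in electronic energy above the minimum at the reactant end of the path at ωB97M-V/def2-TZVP//B3LYP-D3(BJ)/def2-SVP in the gas phase. As for the height: the blind forecast of 29.0 kcal/mol for the barrier in electronic energy above the minimum at the reactant end of the path at B3LYP-D3(BJ)/def2-SVP in the gas phase came out 10.5 kcal/mol too high.

Do the two carbon-sulfur bonds change together or one after the other? The measure to use is the point at which each bond has gone through the middle of its change. C5-S2 reaches half of its change at 39% of the stretch of the path in which the bonds change, and C8-S2 reaches half of its change at 52% of that stretch. The blind forecast that C5-S2 would change before C8-S2 along the path has the numbers leaning in its favor: they put C5-S2 ahead, though not by enough on every measure for a firm call.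

What remains of the two bonds at the far side of the stretch? Beyond the transition state, the same two distances are again the place to look. At 99% of the stretch of the path in which the bonds change the electronic energy at B3LYP-D3(BJ)/def2-SVP in the gas phase is 8.2 kcal/mol above the minimum at the reactant end of the path, with C5-S2 at 2.89 Å (bond order 0.04), C8-S2 at 2.80 Å (0.07). At 99% of that stretch the path is not yet at its end: the energy there lies 7.3 kcal/mol above the minimum at the product end of the path. The calculation finds a reaction energy in electronic energy between the minima at the two ends of the path at B3LYP-D3(BJ)/def2-SVP in the gas phase that comes to 0.9 kcal/mol. For steps of this kind the more reliable ωB97M-V/def2-TZVP puts the reaction energy about 13 kcal/mol higher than B3LYP-D3(BJ)/def2-SVP does, which would make it about +14 kcal/mol for this step.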